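Notes to self on this step: `C[O:9][C:4]Cc1ccccc1Cl.C[SiH3:2]>>C[O:9][C@H:4](Cc1ccccc1Cl)[SiH2:2]C`.

The forecaster's opening thought was that C4 would be a divalent carbon whose empty p orbital would take in a lone pair from O9. The step drawn here, read from left to right, is an insertion of a singlet carbene into the Si-H bond of a hydrosilane. Reading the drawing: on the left, C4 carries O9 and a methylene group that leads to the chlorinated ring, while Si2 carries a methyl group, two hydrogens and H2. Two bonds form, C4-Si2 and C4-H2, and one breaks, Si2-H2. On the right, C4 carries four groups: O9, the methylene, Si2 and the former H2. Partner A is `C[O:9][C:4]Cc1ccccc1Cl`, which bears C4 and O9, and partner B is `C[SiH3:2]`, which bears H2 and Si2.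

Back to the reasoning from the structures alone. The lone pair from O9 should make this carbene less hungry than one with no oxygen on it. The forecaster reasoned that the weak silicon-hydrogen bond would still be an excellent partner for the empty orbital on C4. It also reasoned that the step should release a great deal of free energy, since two strong bonds would replace one weak one and the carbene would be quenched. In the forecaster's view, the transition state should therefore come early. Si2-H2 should have stretched only modestly from its normal length at that point. C4-Si2 should still be long, well beyond a normal carbon-silicon bond. The forecaster argued that the donation from O9 would raise the barrier above that of a simple carbene. It reasoned that the weak silicon-hydrogen bond would keep that rise in check. The free energy barrier should then be the electronic climb plus the translational and rotational entropy lost in bringing two molecules together.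

Now the calculation. Energies are given in free energy (low modes after Grimme, 1 M) at ωB97M-V/def2-TZVP//B3LYP-D3(BJ)/def2-SVP in the gas phase, unless something else is named, and a barrier is counted from the separated molecules. Start with the overall drive of the step: the calculation gives a -58.2 kcal/mol reaction energy in free energy (low modes after Grimme, 1 M) between the separate, relaxed molecules of the two sides at ωB97M-V/def2-TZVP//B3LYP-D3(BJ)/def2-SVP in the gas phase. For the height of the step there is an 8.9 kcal/mol barrier in free energy (low modes after Grimme, 1 M) above the separated molecules at ωB97M-V/def2-TZVP//B3LYP-D3(BJ)/def2-SVP in the gas phase. The blind forecast of 13.0 kcal/mol for the barrier in free energy (low modes after Grimme, 1 M) above the separated molecules at ωB97M-V/def2-TZVP//B3LYP-D3(BJ)/def2-SVP in the gas phase came out 4.1 kcal/mol too high.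

Next, the geometry of the saddle point, which has a single imaginary frequency of 162i cm-1. The path runs in two stages through a single transition state, with no minimum between them. What moves in that mode? C4-Si2 makes up 53% of the stretching of the three forming and breaking bonds in the imaginary mode, and C4-H2 makes up 46% of the stretching of the three forming and breaking bonds in the imaginary mode. Si2-H2 makes up 1% of the stretching of the three forming and breaking bonds in the imaginary mode.

Take the breaking bond: the path opens with Si2-H2 measuring 1.49 Å at the reactant end of the path, and the saddle point has Si2-H2 measuring 1.53 Å at the transition state. The forecast of 1.62 Å for Si2-H2 came out 0.09 Å too long, which counts as a hit. Now the new bond to silicon, where the optimised structure has C4-Si2 measuring 2.36 Å. The forecast of 2.50 Å for C4-Si2 came out 0.14 Å too long, which counts as a hit. This bond ends up with C4-Si2 measuring 1.91 Å at the product end of the path. The new bond to hydrogen goes from C4-H2 measuring 2.04 Å at the transition state to C4-H2 measuring 1.11 Å at the product end of the path.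

Lengths alone leave out the electrons, so bond orders and charges come next. The charges are IAO charges and the bond orders are of Wiberg's kind, in the IAO basis, at B3LYP-D3(BJ)/def2-SVP. The saddle point carries a C4-Si2 bond order of 0.32 at the transition state, a C4-H2 bond order of 0.14 and an Si2-H2 bond order of 0.77. Beside these stands an O9-C4 bond order of 1.38. On the flow of charge between the two molecules, partner A has given up 0.05 e of charge at the transition state, and partner B has taken up 0.05 e of charge at the transition state.

For the frontier orbitals of the separate molecules, I note the HOMO of partner A at -5.3 eV at B3LYP-D3(BJ)/def2-SVP and the LUMO of partner A at -1.1 eV at B3LYP-D3(BJ)/def2-SVP. The other molecule has the HOMO of partner B at -8.9 eV at B3LYP-D3(BJ)/def2-SVP and the LUMO of partner B at 1.0 eV at B3LYP-D3(BJ)/def2-SVP. Pairing them across gives the two gaps worth remembering: the gap from the HOMO of partner B to the LUMO of partner A at B3LYP-D3(BJ)/def2-SVP, 7.9 eV, is larger than the gap from the HOMO of partner A to the LUMO of partner B at B3LYP-D3(BJ)/def2-SVP, 6.3 eV.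

Reshaping the molecules for the saddle point has its price, and the electronic distortion energy of partner B at B3LYP-D3(BJ)/def2-SVP in the gas phase, 5.8 kcal/mol, is larger than that of partner A, 1.6 kcal/mol. On the other side of the ledger stands an electronic interaction energy of -11.6 kcal/mol between the two distorted partners at the transition state at B3LYP-D3(BJ)/def2-SVP in the gas phase.

Last question for these notes: how far has each bond come on its way? C4-Si2 has made 34% of its change in bond order at the transition state. C4-H2 has made 15% of its change in bond order, and Si2-H2 has made 19% of its change in bond order. On average the three forming and breaking bonds stand at 23% of their change in bond order. The blind forecast that the transition state would be early holds: the transition state is early.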